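In `Brc1ccc(C[C:7]#[CH:4])cc1.C[S:1][OH:5]>>C[S@@:1]([C:7](Cc1ccc(Br)cc1)=[CH2:4])=[O:5]` the bonds to account for are these: C4-H5 and C7-S1 form, and O5-H5 breaks. What can be read off the structures alone? H5 leaves O5 and ends on the terminal carbon C4. Sulfur S1 ends on the inner carbon C7, which keeps its methylene link to the bromophenyl ring, while O5 and the methyl group stay on S1. C4-C7 is drawn triple on the left and double on the right, and S1-O5 goes from single to double. The step drawn here, read from left to right, is a syn addition of a sulfenic acid to an alkyne over five centres, giving the vinyl sulfoxide.

What has to be known next is where the structures come from. The saddle point and the minima on both sides were optimised at B3LYP-D3(BJ)/def2-SVP, and each further level here is a single point on those geometries. How high is the barrier at the level of the geometry? What separates the two sides in energy? And how far do these numbers differ from level to level?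

To fix terms: the setting, unless another is named: electronic energy, B3LYP-D3(BJ)/def2-SVP, the gas phase; a barrier is measured from the separated molecules. The calculation finds a barrier of 3.6 kcal/mol in electronic energy above the separated molecules at B3LYP-D3(BJ)/def2-SVP in the gas phase. For the whole step it yields a reaction energy of -29.7 kcal/mol in electronic energy between the separate, relaxed molecules of the two sides at B3LYP-D3(BJ)/def2-SVP in the gas phase.

What does the dispersion term contribute? With the term removed, the computed result is a barrier of 13.4 kcal/mol in electronic energy above the separated molecules at B3LYP/def2-SVP//B3LYP-D3(BJ)/def2-SVP in the gas phase. The whole step then comes to a reaction energy of -20.1 kcal/mol in electronic energy between the separate, relaxed molecules of the two sides at B3LYP/def2-SVP//B3LYP-D3(BJ)/def2-SVP in the gas phase. At B3LYP-D3(BJ)/def2-SVP, in electronic energy, the D3(BJ) dispersion term lowers the barrier, counted from the separated molecules, by 9.8 kcal/mol.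

What does a different level return? Take M06-2X/6-31G(d). On the same geometries the calculation yields a barrier of 9.2 kcal/mol in electronic energy above the separated molecules at M06-2X/6-31G(d)//B3LYP-D3(BJ)/def2-SVP in the gas phase. Between the two sides stands a reaction energy of -29.0 kcal/mol in electronic energy between the separate, relaxed molecules of the two sides at M06-2X/6-31G(d)//B3LYP-D3(BJ)/def2-SVP in the gas phase. From B3LYP-D3(BJ)/def2-SVP to M06-2X/6-31G(d)//B3LYP-D3(BJ)/def2-SVP the barrier, counted from the separated molecules, rises by 5.6 kcal/mol; both barriers are in electronic energy in the gas phase.

Next in line is PBE0-D3(BJ)/def2-TZVP, and the same two questions apply. The barrier comes out as a barrier of 2.6 kcal/mol in electronic energy above the separated molecules at PBE0-D3(BJ)/def2-TZVP//B3LYP-D3(BJ)/def2-SVP in the gas phase. For the two sides the computed value is a reaction energy of -38.9 kcal/mol in electronic energy between the separate, relaxed molecules of the two sides at PBE0-D3(BJ)/def2-TZVP//B3LYP-D3(BJ)/def2-SVP in the gas phase. From B3LYP-D3(BJ)/def2-SVP to PBE0-D3(BJ)/def2-TZVP//B3LYP-D3(BJ)/def2-SVP the barrier, counted from the separated molecules, moves by 1.0 kcal/mol, which counts as about the same; both barriers are in electronic energy in the gas phase.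

One level remains, ωB97M-V/def2-TZVP. On those geometries the result is a barrier of 10.0 kcal/mol in electronic energy above the separated molecules at ωB97M-V/def2-TZVP//B3LYP-D3(BJ)/def2-SVP in the gas phase. The whole step comes to a reaction energy of -32.6 kcal/mol in electronic energy between the separate, relaxed molecules of the two sides at ωB97M-V/def2-TZVP//B3LYP-D3(BJ)/def2-SVP in the gas phase. From B3LYP-D3(BJ)/def2-SVP to ωB97M-V/def2-TZVP//B3LYP-D3(BJ)/def2-SVP the barrier, counted from the separated molecules, rises by 6.4 kcal/mol; both barriers are in electronic energy in the gas phase.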